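`Clc1ccccc1[N:1]=[N+:7]=[N-:3].c1coc([C:5]#[CH:8])c1`

Two bonds have to be made, N1-C8 and N3-C5, and none has to be broken. The reaction as drawn is `Clc1ccccc1[N:1]=[N+:7]=[N-:3].c1coc([C:5]#[CH:8])c1>>Clc1ccccc1-[n:1]1[n:7][n:3][c:5](-c2ccco2)[cH:8]1`. As drawn, from left to right, this step is a 1,3-dipolar cycloaddition of an azide to an alkyne.

Read the two partners atom by atom. In the azide the chain runs N1, N7, N3: N1 holds the aromatic ring, N7 bears the formal positive charge and N3 the formal negative charge. That aromatic ring carries chlorine on the carbon next to the one that holds N1. In the alkyne, C5 holds the furan ring, at the carbon next to the ring oxygen, and C8 holds the hydrogen. N1 joins C8, N3 joins C5, and N7 stays bonded to both its neighbours.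

The new ring counts five atoms, three of nitrogen and two of carbon. In it the chlorinated aromatic ring stands on N1, the furan ring stands on C5, and C8 keeps its hydrogen. N7-N3 is drawn as a double bond in the azide and C8-C5 as a triple bond in the alkyne, and both end up inside the new ring. The carbon-chlorine bond and the furan ring are drawn alike on both sides.

The path needs a common footing. Unless something else is named, barriers are counted from the complex of the two partners and given in electronic energy, in the gas phase, at B3LYP-D3(BJ)/def2-SVP. The bond orders are of Wiberg's kind, in the IAO basis. Take N1 with C8 and N3 with C5 on the climb: once 24% of the stretch of the path in which the bonds change lies behind, the electronic energy at B3LYP-D3(BJ)/def2-SVP in the gas phase has come to 18.4 kcal/mol above the complex of the two partners; N1-C8 measures 2.23 Å (bond order 0.20), N3-C5 measures 2.31 Å (0.20).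

Where on this stretch does the transition state lie? 32% of the stretch of the path in which the bonds change lies before the transition state. The climb to the transition state comes out as an 18.9 kcal/mol barrier in electronic energy above the complex of the two partners at B3LYP-D3(BJ)/def2-SVP in the gas phase. Beside it stands a 22.1 kcal/mol barrier in electronic energy above the complex of the two partners at ωB97M-V/def2-TZVP//B3LYP-D3(BJ)/def2-SVP in the gas phase.

How far have the two forming bonds come at that point? The two forming bonds have made 22% of their change in bond order at the transition state, on average: by that measure (under 40% early, over 60% late) it is early; where it lies on the way, in per cent of the stretch, is another measure.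

And which of N1-C8 and N3-C5 has come further there? N1-C8 and N3-C5 are about equally far along at the transition state.

Do these two bonds change together along the whole path, or one after the other? Along the path N3-C5 and N1-C8 change together.

Where does each of them reach the midpoint of its change? N1-C8 reaches half of its change at 56% of the stretch of the path in which the bonds change, and N3-C5 reaches half of its change at 56% of that stretch. The path runs in one stage.

Look again at N1 with C8 and N3 with C5: once 51% of the stretch of the path in which the bonds change lies behind, the electronic energy at B3LYP-D3(BJ)/def2-SVP in the gas phase has come to 13.1 kcal/mol above the complex of the two partners; N1-C8 measures 1.96 Å (bond order 0.55), N3-C5 measures 1.97 Å (0.57). The path goes on beyond the point at 51% of that stretch: the energy there is still 79.3 kcal/mol above the minimum at the product end of the path. The calculation gives a -66.2 kcal/mol reaction energy in electronic energy between the minima at the two ends of the path at B3LYP-D3(BJ)/def2-SVP in the gas phase.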